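I begin with the structures: `CO[C@:7]([O-:8])([C:3](C)=[O:4])[CH:6](C)C>>CO[C:7](=[O:8])[C@:3](C)([O-:4])[CH:6](C)C`. I read the left side. C7 holds four groups: a methoxy group, the oxide oxygen O8, the isopropyl carbon C6 and the acetyl carbon C3. C3 holds a methyl group and the carbonyl oxygen O4. So the negative charge sits on O8, next to the carbonyl at C3. Now the right side. C7 holds the methoxy group, O8 and C3, and it is an ester carbon. C3 holds its methyl group, the oxide oxygen O4, C7 and C6. The negative charge sits on O4. C3 and C7 stay joined on both sides. The methoxy group stays on C7 on both sides. O8 stays on C7, and O4 stays on C3. C6 keeps its hydrogen and its two methyl groups. So the isopropyl group moves from C7 to C3. The drawing marks C7 as the stereocentre on the left and C3 on the right.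

I write the changes down. C6-C3 forms. C7-C6 breaks. O8-C7 rises to a double bond. C3-O4 drops to a single bond.

As drawn, from left to right, this step is a 1,2-shift of a carbon group in the alkoxide adduct of an aliphatic 1,2-diketone, the migration step of the benzilic ester rearrangement.

Heights and timing are open. I stay with the step as drawn, from left to right, and I turn to the calculation. Energies are given in electronic energy at B3LYP-D3(BJ)/ma-def2-SVP (with p functions on hydrogen) in a conductor-like polarizable continuum model of water, unless something else is named, and a barrier is counted from the minimum at the reactant end of the path; the geometries were optimised in that medium too. Bond orders are Wiberg bond orders in the IAO basis and charges are IAO charges.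

I fix my eye on C6, between C7 and C3. 26% into the stretch of the path in which the bonds change, the electronic energy at B3LYP-D3(BJ)/ma-def2-SVP (with p functions on hydrogen) in a conductor-like polarizable continuum model of water stands at 16.3 kcal/mol above the minimum at the reactant end of the path; C6-C3 is 2.33 Å long (bond order 0.11), C7-C6 is 1.90 Å long (0.63).

Where does the transition state lie? The transition state comes at 42% of the stretch of the path in which the bonds change.

How high does it stand? The calculation gives a 19.0 kcal/mol barrier in electronic energy above the minimum at the reactant end of the path at B3LYP-D3(BJ)/ma-def2-SVP (with p functions on hydrogen) in a conductor-like polarizable continuum model of water. The same climb comes out as a 23.7 kcal/mol barrier in electronic energy above the minimum at the reactant end of the path at ωB97M-V/def2-TZVP//B3LYP-D3(BJ)/ma-def2-SVP (with p functions on hydrogen) in a conductor-like polarizable continuum model of water.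

How far have the two bonds come at that point? The two forming and breaking bonds have made 42% of their change in bond order at the transition state, on average: by that measure (under 40% early, over 60% late) it is central; where it lies on the way, in per cent of the stretch, is another measure.

Which of C7-C6 and C6-C3 has come further there? C7-C6 is further along than C6-C3 at the transition state.

I note the shape of the whole path: the path runs in one stage.

Do C7-C6 and C6-C3 change together or one after the other? Along the path C7-C6 changes before C6-C3. C7-C6 reaches half of its change at 36% of the stretch of the path in which the bonds change, and C6-C3 reaches half of its change at 61% of that stretch.

Back to C6. I look at C6-C3 and C7-C6 again. 76% into the stretch of the path in which the bonds change, the electronic energy at B3LYP-D3(BJ)/ma-def2-SVP (with p functions on hydrogen) in a conductor-like polarizable continuum model of water stands at 10.9 kcal/mol above the minimum at the reactant end of the path; C6-C3 is 1.95 Å long (bond order 0.63), C7-C6 is 2.40 Å long (0.09). The point at 76% of that stretch is not the path's end: its energy stands 15.9 kcal/mol above the minimum at the product end of the path. The step has a -5.0 kcal/mol reaction energy in electronic energy between the minima at the two ends of the path at B3LYP-D3(BJ)/ma-def2-SVP (with p functions on hydrogen) in a conductor-like polarizable continuum model of water.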